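The bonds at stake in this case are read from the drawn step `[cH:6]1[cH:10][n:2][n:11][cH:9][n:7]1.COB(OC)[CH:4]=[CH2:5]>>COB(OC)[C@@H:4]1[C@H:10]2[CH:6]=[N:7][C@H:9]([N:11]=[N:2]2)[CH2:5]1`. Two bonds form, C10-C4 and C9-C5, and they tie the alkene carbons C4 and C5 to the ring carbons C10 and C9. No bond is drawn as breaking outright; the remaining changes are changes of order. C4-C5 drops to a single bond. In the ring of the azine, C10-N2 drops to a single bond and N11-C9 drops to a single bond, while C6-C10 and C9-N7 each drop to a single bond. N2-N11 rises to a double bond and C6-N7 rises to a double bond. The dimethoxyboryl group stays on C4, and in the product C10 and C9 are joined by three two-atom bridges. The step drawn here, read from left to right, is a Diels-Alder reaction of an azine with an alkene or allene.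

How high is the barrier to this saddle point, and by how much does the number differ from level to level? What does the reaction energy come to at each level? The saddle point and the minima on both sides were optimised at B3LYP-D3(BJ)/def2-SVP, and each remaining level is a single point on those geometries. For what comes next, the level is B3LYP-D3(BJ)/def2-SVP in the gas phase, the energies are given in electronic energy and a barrier is counted from the separated molecules, unless something else is named.

The shifts come before the barriers, beginning with the level whose functional family is that of the optimisation. From B3LYP-D3(BJ)/def2-SVP to B3LYP/6-31G(d)//B3LYP-D3(BJ)/def2-SVP the barrier, counted from the separated molecules, rises by 10.0 kcal/mol; both barriers are in electronic energy in the gas phase. The next level shares its basis set with the optimisation. From B3LYP-D3(BJ)/def2-SVP to ωB97X-D/def2-SVP//B3LYP-D3(BJ)/def2-SVP the barrier, counted from the separated molecules, rises by 2.7 kcal/mol; both barriers are in electronic energy in the gas phase.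

The barriers themselves stand in the same order, opening with the level of the optimisation. The calculation gives a 12.0 kcal/mol barrier above the separated molecules, in electronic energy at B3LYP-D3(BJ)/def2-SVP in the gas phase. Next in the order stands a 22.0 kcal/mol barrier above the separated molecules, in electronic energy at B3LYP/6-31G(d)//B3LYP-D3(BJ)/def2-SVP in the gas phase. Third comes a 14.7 kcal/mol barrier above the separated molecules, in electronic energy at ωB97X-D/def2-SVP//B3LYP-D3(BJ)/def2-SVP in the gas phase.

Now the far end of the path, the product set against the two reactants, with the levels taken in the same sequence. The level of the optimisation has a reaction energy of -14.9 kcal/mol between the separate, relaxed molecules of the two sides, in electronic energy at B3LYP-D3(BJ)/def2-SVP in the gas phase. The first single point yields a reaction energy of -6.9 kcal/mol between the separate, relaxed molecules of the two sides, in electronic energy at B3LYP/6-31G(d)//B3LYP-D3(BJ)/def2-SVP in the gas phase. The second single point yields a reaction energy of -20.6 kcal/mol between the separate, relaxed molecules of the two sides, in electronic energy at ωB97X-D/def2-SVP//B3LYP-D3(BJ)/def2-SVP in the gas phase.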